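The methyl ester group and the amine oxide nitrogen share one carbon in the drawing: `COC(=O)[C@H:9]([CH3:1])[N+:2](C)(C)[O-:5]>>COC(=O)[CH:9]=[CH2:1].C[N:2](C)[OH:5]`. The step drawn here, read from left to right, is a Cope elimination. C9 carries one hydrogen, the ester carbonyl carbon, N2 and the methyl carbon C1, and it is the one stereocentre of the reactant. N2 carries two methyl groups and O5, with a formal plus charge on N2 and a formal minus charge on O5. H1 is one of the three hydrogens on C1, and O5 is the atom that takes it. Three drawn bonds change in this step: the H1-C1 bond breaks, the C9-N2 bond breaks, and the H1-O5 bond forms. Two neutral molecules result. In methyl acrylate, C1-C9 rises to a double bond, C1 is a methylene end, and C9 has lost its stereocentre. In dimethylhydroxylamine, O5 bears the former H1 and N2 carries a formal charge of zero. Counted from the reactant at its lowest located minimum: electronic energies, gas phase, geometries from B3LYP-D3(BJ)/def2-SVP throughout. The barrier of this step: 25.2 kcal/mol at M06-2X/def2-TZVP; 24.7 kcal/mol at ωB97M-V/def2-TZVP; the move, -0.5 kcal/mol. Of its class 58 steps are computed alike: for them that move has a median of -0.7 kcal/mol, and eight of ten lie between -1.0 kcal/mol and 0.0 kcal/mol: this step lies inside that span. The barrier at ωB97M-V/def2-TZVP of a next step computed alike is estimated by its barrier at M06-2X/def2-TZVP with the class's median added, give or take 0.7 kcal/mol: it held in eight of ten or more of these steps. If nothing is added, this step's barrier at M06-2X/def2-TZVP is 0.5 kcal/mol off the one at ωB97M-V/def2-TZVP; the sum with the median, 24.5 kcal/mol, is 0.2 kcal/mol off, within the allowance. This step is itself among the 58 steps counted.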